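`COC(=O)[C:3]1=[CH:1][CH:2]=[CH:6][CH2:4][S:5]1>>COC(=O)[C:3](/[CH:1]=[CH:2]\[CH:6]=[CH2:4])=[S:5]`

`COc1ccccc1[C:3]1=[CH:1][CH:2]=[CH:6][CH2:4][S:5]1>>COc1ccccc1[C:3](/[CH:1]=[CH:2]\[CH:6]=[CH2:4])=[S:5]`

The pair shown is made of two reactions of a single class: from left to right as drawn, a six-electron ring opening of a 2H-thiopyran, in which the bond from sulfur to the saturated ring carbon breaks, to an open-chain thiocarbonyl compound with a cis middle double bond each time.

The methoxycarbonyl member and the 2-methoxyphenyl member share one ring and one set of bond changes. On the left-hand side of each stands a six-membered ring of one sulfur and five carbons, with two carbon-carbon double bonds in it. On the right-hand side of each stands an open chain with a carbon-sulfur double bond at one end and a methylene at the other. In both reactions S5-C4 breaks, and the ring is gone. S5-C3 rises to a double bond. C2-C1 rises to a double bond, and C4-C6 rises to a double bond. C6-C2 drops to a single bond, and C1-C3 drops to a single bond.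

The one change from member to member is the group on C3: a methoxycarbonyl group in one, a 2-methoxyphenyl group in the other. On both sides that group sits directly on an atom whose bonds change. On the left-hand side C3 is the ring carbon bonded to S5 and doubly bonded to C1. On the right-hand side C3 is the thiocarbonyl carbon, doubly bonded to S5 and singly bonded to C1. C3 is also the neighbour of S5, one end of the bond that breaks, and the group stands one atom away from that bond.

A difference of 1.0 kcal/mol or less is too close to call; above that, the lower reaction energy is the more negative or less positive one; the same structures, those optimised in the gas phase, are used in both media; what is compared throughout is the electronic reaction energy at B3LYP-D3(BJ)/def2-SVP; for both members the reaction energy is taken between the reactant and the product, each at its lowest located minimum, right-hand side less left-hand side.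

The methoxycarbonyl member's reaction energy in the gas phase amounts to 19.2 kcal/mol, the 2-methoxyphenyl member's to 14.4 kcal/mol: the 2-methoxyphenyl member is lower in reaction energy by 4.8 kcal/mol.

For the reaction energy in a conductor-like polarizable continuum model of toluene the calculation returns 19.3 kcal/mol for the methoxycarbonyl member and 13.9 kcal/mol for the 2-methoxyphenyl member: a difference of 5.4 kcal/mol, and the 2-methoxyphenyl member lies lower.

Subtracting the methoxycarbonyl member's reaction energy from the 2-methoxyphenyl member's gives the energy of a formal exchange: the 2-methoxyphenyl member's reaction forwards, the methoxycarbonyl member's backwards.

On going from the gas phase to the conductor-like model of toluene the reaction energy of the methoxycarbonyl member shifts by +0.1 kcal/mol, the one of the 2-methoxyphenyl member by -0.5 kcal/mol; the difference reads -4.8 kcal/mol in the gas phase and -5.4 kcal/mol in the conductor-like model of toluene and so changes by 0.6 kcal/mol.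

For 222 pairs from 205 reactions of the class, 0.3 kcal/mol is the median size of a difference's change, 0.7 kcal/mol that of a reaction energy's shift; in eight pairs out of ten the change is 0.6 kcal/mol or less; a lower member is named in the gas phase in 181 pairs; in the conductor-like model of toluene that member stays lower in 177, gives way in none, and the call is too close in 4; this pair is part of that count.

If the pair is a new one of this class, the difference in the gas phase is kept as the estimate in the conductor-like model of toluene, with 0.6 kcal/mol either way covering eight cases out of ten; of the 181 ranked pairs the ranking survives in 177; one reaction energy alone shifts by 0.7 kcal/mol in the median, at least double the 0.3 kcal/mol of a difference; agreement between the two settings is counted; the accuracy of the continuum model is a separate matter.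

For this pair the rule is off by 0.6 kcal/mol, a miss within the 0.6 kcal/mol that covers eight pairs in ten; the 2-methoxyphenyl member stays the lower member, in the gas phase and in the conductor-like model of toluene.

How often such an estimate holds was counted on some computed cases of the class; for further cases it may hold less often.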